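What correction does the barrier of this step carry, and what margin do I keep on a further step of its class?

Let us begin with the drawing: `[CH:9]#[N+:8][S-:2].c1csc([CH:1]=[O:5])c1>>c1csc([C@H:1]2[CH:9]=[N:8][S:2][O:5]2)c1`. On one side C9 carries a single hydrogen, and on the other C1 carries a hydrogen and a thiophene ring, joined at the ring carbon next to the ring sulfur. The step drawn here, read from left to right, is a 1,3-dipolar cycloaddition of a nitrile sulfide to a carbonyl group. This way round is one of two ways in which these two partners could add; calculation alone does not settle which way such partners take in an experiment.

Take the partners in turn. `[CH:9]#[N+:8][S-:2]` is the nitrile sulfide, a chain of three heavy atoms: C9 has a triple bond to N8, N8 carries a formal positive charge, and S2 at the other end carries a formal negative charge. `[O:5]=[CH:1]c1cccs1` is the carbonyl partner, an aldehyde whose C1 has a double bond to O5. Two bonds form between them. C9-C1 forms from the carbon end of the chain to the aldehyde carbon, and S2-O5 forms from the sulfur end to the aldehyde oxygen. In the same step, C9-N8 drops to a double bond and C1-O5 drops to a single bond. What is new in the product, `[CH:9]1=[N:8][S:2][O:5][C@H:1]1c1cccs1`, is a five-membered ring of C1, C9, N8, S2 and O5, in which both formal charges are gone. S2 now bears N8 and O5, and C1 is a stereocentre.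

Both barriers count from the separated molecules, at B3LYP-D3(BJ)/def2-SVP, with geometries and harmonic frequencies of that level, as ideal gases at 298.15 K and 1 atm each; in this class two molecules meet at the saddle point. To reach a free energy of activation the electronic barrier is corrected for zero-point energy, for thermal enthalpy and, through minus the temperature times its change, for entropy. On this step a correction of +12.4 kcal/mol links the electronic barrier, 14.8 kcal/mol, to the barrier in free energy, 27.2 kcal/mol. Two molecules become one unit at the saddle point, so free motion turns into vibration: the entropy term alone comes to +11.9 kcal/mol. A median correction of +13.8 kcal/mol comes from 52 counted steps of the class; the range +12.3 kcal/mol to +15.1 kcal/mol covers four of five; the step told here lies inside that range. To estimate a further step of this class, add 13.8 kcal/mol to its electronic barrier and expect to be within 1.5 kcal/mol, as for at least four in five counted steps. The rule's answer for this step is 28.6 kcal/mol, the calculated barrier 27.2 kcal/mol; they part by 1.4 kcal/mol: inside the margin.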